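On seeing `C/C=C(\O)[CH:9]([NH2:3])[CH2:8]O` set beside its two fragments `C/C=C(\O)[C-:9]=[NH2+:3]` and `O[CH3:8]`, the forecaster thought of a fragmentation in which a hydrogen crosses a carbon-carbon bond while that bond is cut. As drawn, C9 carries H9, the amino nitrogen N3, the enol-bearing vinyl group and the hydroxymethyl carbon C8. In the step C9-C8 breaks, C9-H9 breaks and C8-H9 forms, so that C8 leaves with its hydroxyl group as methanol. The remainder is drawn with a negative formal charge on C9 and a positive one on N3.

The forecaster reasoned that three centres alone carry the shift and that no cyclic array of six electrons would assist it. It reasoned that the electronic reorganisation should therefore be costly. The amino lone pair was expected to develop toward a double bond with C9 as the carbon-carbon bond lengthened, and the vinyl group was expected to spread the charge gathering on C9. The hydroxyl group on C8 was thought to be a spectator. The forecaster argued that a charge-separated product would have nothing around it to stabilise it, so the saddle point should lie close to the products. From that position the forecaster inferred that the carbon-carbon bond would be almost cut and that the new bond to H9 would be well on its way. The barrier was expected to be very high.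

The geometry comes before any energy. In the reactant minimum the optimised structure has a C9-C8 distance of 1.55 Å at the reactant end of the path and a C9-H9 distance of 1.11 Å. At the saddle point C9, C8 and H9 form a three-membered ring, with C9-N3 outside it. There the carbon-carbon separation is found as a C9-C8 distance of 2.45 Å at the transition state. On this separation, the forecast of 2.05 Å for C9-C8 was 0.40 Å too short. The hydrogen is located by two distances, and C8-H9 at the transition state, 1.56 Å, is longer than C9-H9, 1.19 Å. The blind forecast of 1.35 Å for C8-H9 at the transition state was 0.21 Å too short. For reference, the finished methanol shows a C8-H9 distance of 1.11 Å at the product end of the path.

How far each bond has come is a question for the bond orders; by bond order is meant the Wiberg bond order in the IAO basis, by charge the IAO charge, at B3LYP-D3(BJ)/def2-SVP. The saddle point has C9-C8 with a bond order of 0.39 at the transition state and C9-H9 with a bond order of 0.69. The bond that is being made appears as C8-H9 with a bond order of 0.25, and the bond to nitrogen as C9-N3 with a bond order of 1.34. Expressed as progress, C9-C8 stands at 60% of its change in bond order, while C9-H9 stands at 25% of its change in bond order and C8-H9 stands at 27% of its change in bond order. Over the set, the three forming and breaking bonds have made 37% of their change in bond order on average, and the analysis assigns a synchronicity of 0.70 at the transition state. In the calculation the path runs in one stage. Regarding the place of the saddle point on that path, the blind forecast that the transition state would be late does not hold: this is an early transition state.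

The charges can be followed on the two carbon atoms. C8 carries -0.06 e on C8 at the reactant end of the path and -0.23 e on C8 at the transition state. C9 carries -0.02 e on C9 at the reactant end of the path and -0.10 e on C9 at the transition state.

The energies remain, and a convention is needed for them: barriers are counted from the minimum at the reactant end of the path; unless something else is named they are given in electronic energy, in the gas phase, at ωB97M-V/def2-TZVP//B3LYP-D3(BJ)/def2-SVP. Between the two ends the computed path has a reaction energy of 38.9 kcal/mol in electronic energy between the minima at the two ends of the path at ωB97M-V/def2-TZVP//B3LYP-D3(BJ)/def2-SVP in the gas phase. The geometry level itself yields a barrier of 68.5 kcal/mol in electronic energy above the minimum at the reactant end of the path at B3LYP-D3(BJ)/def2-SVP in the gas phase. A single-point evaluation on the same structures gives a barrier of 78.2 kcal/mol in electronic energy above the minimum at the reactant end of the path at M06-2X/def2-TZVP//B3LYP-D3(BJ)/def2-SVP in the gas phase. The reference functional returns a barrier of 78.7 kcal/mol in electronic energy above the minimum at the reactant end of the path at ωB97M-V/def2-TZVP//B3LYP-D3(BJ)/def2-SVP in the gas phase. Against this last value, the blind forecast of 68.0 kcal/mol for the barrier in electronic energy above the minimum at the reactant end of the path at ωB97M-V/def2-TZVP//B3LYP-D3(BJ)/def2-SVP in the gas phase was 10.7 kcal/mol too low.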